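`N#C[C:2]([CH:3]=[CH2:9])=[CH2:1].C[C:5](c1ccccc1)=[S:8]>>C[C@@:5]1(c2ccccc2)[CH2:1][C:2](C#N)=[CH:3][CH2:9][S:8]1`

`O=C[C:2]([CH:3]=[CH2:9])=[CH2:1].C[C:5](c1ccccc1)=[S:8]>>C[C@:5]1(c2ccccc2)[CH2:1][C:2](C=O)=[CH:3][CH2:9][S:8]1`

One class holds both reactions shown: taken from left to right as drawn, either one is a hetero-Diels-Alder reaction of a diene with a thiocarbonyl compound.

Same in both: the thiocarbonyl compound on the left-hand side, where C5 carries a methyl and a phenyl group and is double-bonded to S8. Also the same: the four-carbon chain C1, C2, C3, C9 of the other molecule, drawn with a double bond at each end, C1-C2 and C3-C9. Each left-hand side is two separate molecules; each right-hand side is one, a six-membered ring running C5, C1, C2, C3, C9, S8 and back to C5.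

New on the right-hand side, for both members: C1-C5 and C9-S8. No link between two atoms on the left is missing on the right. C1-C2 drops to a single bond, C3-C9 drops to a single bond, C5-S8 drops to a single bond, and C2-C3 rises to a double bond.

The one change between the members is the group on C2: a cyano group in the cyano member, a formyl group in the formyl member. On the left-hand side C2 is an inner carbon of the chain, so the group sits directly on an atom whose bonds change. It is also next to C1, one end of the new C1-C5, and further off from C9, with C3 in between. On the right-hand side it is still on C2, now a ring carbon double-bonded to C3 and single-bonded to C1, next to C1 and further off from C9 and S8.

Lower means further towards the negative; at 1.0 kcal/mol or less apart, two reaction energies are too close to call; reactants and products keep the structures optimised at B3LYP-D3(BJ)/def2-SVP, where their harmonic frequencies are computed as well; either member's reaction energy is a difference between the separate, relaxed molecules of the two sides: right-hand side less left-hand side; neither the level nor the medium changes: each number is a reaction energy at B3LYP-D3(BJ)/def2-SVP in the gas phase; the zero-point-corrected energy of a molecule is its electronic energy together with what its harmonic vibrations hold at absolute zero.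

In electronic energy the reaction energy of the cyano member is -37.0 kcal/mol and that of the formyl member -39.8 kcal/mol: the formyl member is lower in reaction energy by 2.8 kcal/mol.

Taken in the zero-point-corrected energy, the reaction energy is -33.2 kcal/mol in the cyano member's case and -36.0 kcal/mol in the formyl member's: the formyl member is lower in reaction energy by 2.8 kcal/mol.

The difference, the formyl member's reaction energy less the cyano member's, is itself a reaction energy: that of a formal exchange, the formyl member's reaction run forwards and the cyano member's run backwards.

Between electronic energy and the zero-point-corrected energy the shifts in reaction energy are +3.8 kcal/mol for the cyano member, +3.8 kcal/mol for the formyl member: the difference stays at -2.8 kcal/mol, the same to the tenth.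

In this class, where 32 pairs of 54 reactions are counted, this change of the kind of energy shifts a reaction energy by 3.8 kcal/mol and the difference within a pair by 0.2 kcal/mol, median sizes; in eight pairs out of ten the difference changes by at most 0.4 kcal/mol; 26 pairs can be ranked in electronic energy, and in the zero-point-corrected energy the ranking is unchanged in 26, reversed in none and lost, as too close, in none; this pair was itself counted for the class.

In the case of one more pair from this class, the difference in electronic energy serves as the estimate in the zero-point-corrected energy, to within 0.4 kcal/mol eight times out of ten; the lower member stays the lower in 26 of 26 pairs that can be ranked; one reaction energy alone shifts by 3.8 kcal/mol in the median, at least double the 0.2 kcal/mol of a difference; agreement between the two settings is counted; the accuracy of the harmonic treatment is a separate matter.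

In this pair the difference is the same to the tenth at both settings, within the rule's 0.4 kcal/mol; the ranking is the same both times: the formyl member lies lower in electronic energy and in the zero-point-corrected energy.

How often such an estimate holds was counted on some computed cases of the class; for further cases it may hold less often.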